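Start with the drawing. The fluoro compound reacts as `O=[C:6]1[O:1][C@@H:2]2[CH:7]=[CH:9][C@@:8]1(F)[C:11](CO)=[CH:4]2>>O=[C:6]=[O:1].OC[c:11]1[c:8](F)[cH:9][cH:7][cH:2][cH:4]1`, and the trifluoromethyl member starts from `O=[C:6]1[O:1][C@@H:2]2[CH:7]=[CH:9][C@@:8]1(C(F)(F)F)[C:11](CO)=[CH:4]2`. In both, the carbonyl carbon C6 is bonded to O1 and to C8, and O1 is bonded to C2. C8 is also bonded to C9 and C11, and C11 carries a hydroxymethyl group in both members. The one thing changed is the group on C8: a fluorine atom in one member, a trifluoromethyl group in the other. That group sits directly on an atom with a breaking bond. C8-C6 breaks and C2-O1 breaks in the same step, and carbon dioxide leaves. The carbon ring left behind has six members and is a benzene ring in the product.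

The forecaster reasoned that a fluorine atom on C8 would favour the saturated carbon of the reactant and that this extra stabilization would be lost when C8 joined the benzene ring. The forecaster thought that the trifluoromethyl group would press on the bridged frame and that stretching C8-C6 would relieve this. It also expected the inductive pull of that group to stabilize carbanion-like character at C8. The forecaster concluded that the trifluoromethyl member would have the lower barrier by a clear gap.

What follows is electronic energy at ωB97M-V/def2-TZVP on geometries from B3LYP-D3(BJ)/def2-SVP in the gas phase wherever nothing else is named, with each barrier counted from the reactant at its lowest located minimum. The blind forecast that the trifluoromethyl member would have the lower barrier does not hold: the barrier in electronic energy above the reactant at its lowest located minimum at ωB97M-V/def2-TZVP//B3LYP-D3(BJ)/def2-SVP in the gas phase for the fluoro member, 17.6 kcal/mol, is lower than that for the trifluoromethyl member, 19.0 kcal/mol. In the calculation, the barrier in electronic energy above the reactant at its lowest located minimum at ωB97M-V/def2-TZVP//B3LYP-D3(BJ)/def2-SVP in the gas phase of the fluoro member lies 1.4 kcal/mol below that of the trifluoromethyl member. The blind forecast of 2.0 kcal/mol for the gap by which the trifluoromethyl member would lie below the other, both barriers taken in electronic energy above the reactant at its lowest located minimum at ωB97M-V/def2-TZVP//B3LYP-D3(BJ)/def2-SVP in the gas phase, came out 3.4 kcal/mol too large.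

Now the transition states. The bond orders are of Wiberg's kind, in the IAO basis, at B3LYP-D3(BJ)/def2-SVP. The bond to look at next is the one on the carbon that carries the varied group. C8-C6 at the transition state of the fluoro member, 1.74 Å, is shorter than that bond at the transition state of the trifluoromethyl member, 1.79 Å. Turning to C2-O1 and to the two breaking bonds as a pair, the two members are about the same in the C2-O1 distance, the mean share of their change in bond order that the two breaking bonds have made and the synchronicity, all at the transition state. Bond against bond, at the transition state of the fluoro member, C8-C6 is less advanced than C2-O1, and at the transition state of the trifluoromethyl member, C2-O1 is further along than C8-C6. As for the position on the path, the transition state is early in both members.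

At the product end, the reaction energy in electronic energy between the separate, relaxed molecules of the two sides at ωB97M-V/def2-TZVP//B3LYP-D3(BJ)/def2-SVP in the gas phase for the trifluoromethyl member, -45.3 kcal/mol, and that for the fluoro member, -46.1 kcal/mol, are about the same. The method behind the geometries has its own barriers as well: the barrier in electronic energy above the reactant at its lowest located minimum at B3LYP-D3(BJ)/def2-SVP in the gas phase for the fluoro member, 12.5 kcal/mol, is lower than that for the trifluoromethyl member, 14.1 kcal/mol.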